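Every bond survives this step, and each atom keeps its neighbours on both sides of it, the start and the end being drawn alike: `Clc1[c:2]([c:7]([cH:10]c(Cl)c1)-[c:8]1[cH:4]c(cc([c:6]1[OH:1])-c1[nH]c2c(n1)cc(cc2)/C(N)=N/[H])[C@@H](CC(=O)O)C(=O)O)[Cl:9]`. A benzimidazole with an amidine group on its benzene part is joined to a phenol ring. That ring also carries a butanedioic acid side chain through a stereogenic carbon, and at C8 it holds a chlorinated benzene ring through the bond C7-C8. Behind both energies and geometries stands a neural network potential, OrbMol v2. The benzimidazole, the amidine and the acid side chain ride along as passengers in this account, and attention stays on the atoms flanking the bond. What happens here is a rotation around the bond between two aromatic rings, through the plane. Around C7-C8, C2 bears a chlorine, C10 bears a hydrogen, C6 bears a hydroxy group and C4 bears a hydrogen. The other chlorines of the ring at C7 sit beyond C2 and C10, away from the bond.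

The drawing leaves the route open. How far do the rings stand from a common plane before and after the turn? Which edge meets which on the way across, and how tight do those contacts become? Does the bond between the rings stretch, and does the angle at C8 give way? What does the passage cost?

At the saddle point the twist about C7-C8 comes to 0°; it is about 65° before the turn and about 65° after the turn. At the saddle point the torsion C2-C7-C8-C6 comes to 180°. At the transition state C2 faces C4 and C10 faces C6. On the edge where C2 faces C4, the closest contact at the saddle point is Cl9···H4 at 2.17 Å, and where C10 passes C6, H10···O1 closes to 1.87 Å at the saddle point. The frame around the bond answers the remaining questions of shape. At the saddle point the angle C7-C8-C6 comes to 124°; it is 120° before the turn and 120° after the turn. C7-C8 measures 1.52 Å at the saddle, against 1.49 Å before the turn and 1.49 Å after the turn. The potential approximates ωB97M-V/def2-TZVPD. The energies now complete the account of this route across the bond. Gas-phase electronic energy is meant, measured from the first minimum. The passage over this saddle point requires a barrier of 14.5 kcal/mol. One initial conformer lies behind the barrier. The end minus the start is 0.1 kcal/mol, too little to call one the lower. The passage with C2 facing C6 was not computed.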